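The forecaster pictured the change in `C[CH2:9][CH2:1][CH:3]([NH2:5])[NH2:8]` as one cyclic event. In the forecaster's view the hydrogens on C3 and C9 should leave as a pair while the carbon backbone parts.

What do the drawn structures demand? The labelled reaction is `C[CH2:9][CH2:1][CH:3]([NH2:5])[NH2:8]>>[NH2+:5]=[C-:3][NH2:8].C[CH:9]=[CH2:1].[H][H]`. C3-C1 breaks, C3-H3 breaks and C9-H9 breaks, while H9-H3 forms. Three fragments come out: `[NH2:8][C-:3]=[NH2+:5]`, `[CH2:1]=[CH:9]C` and `[H][H]`. The reacting atoms H3, C3, C1, C9 and H9 make up a ring of five atoms at the transition state.

Where on the path would the transition state lie? The forecaster reasoned that the reaction should cost energy, so that the transition state should sit toward the products. It reasoned that the carbon left with two amino groups and the new alkene could exist only once the backbone bond was largely severed.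

How long would the breaking bonds be there? The forecaster expected a strongly stretched backbone bond for the same reason. The carbon-hydrogen bond at C9 was expected to be extended only moderately, since the forecaster thought of it as coupled to the backbone cleavage.

How high would the barrier be? The forecaster argued that expelling dihydrogen from a five-atom ring should be costly, because the two hydrogens would have to come close while their old bonds were still partly intact. It thought that the amino groups would ease the cost, and it still expected a demanding climb.

What does the calculation give for the geometry? At the outset the calculation gives C3-C1 measuring 1.54 Å at the reactant end of the path and C9-H9 measuring 1.11 Å. The saddle point of the calculation shows H9-H3 at 0.95 Å and C3-H3 at 1.49 Å and C9-H9 at 1.76 Å and C3-C1 at 2.29 Å at the transition state. For the hydrogen molecule at the end, the calculation gives H9-H3 measuring 0.77 Å at the product end of the path.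

How far have the bonds changed? A word on the quantities: the bond orders are of Wiberg's kind, in the IAO basis and the charges are IAO charges, at B3LYP-D3(BJ)/def2-SVP. By this count, C3-C1 has made 68% of its change in bond order at the transition state, and C9-H9 has made 72% of its change in bond order. For the other pair, C3-H3 has made 59% of its change in bond order, and H9-H3 has made 56% of its change in bond order. Over the whole set, the four forming and breaking bonds have made 64% of their change in bond order on average. As for the course of the change, along the path the bonds change in one stage.

What happens at the carbons that stay behind? The calculation gives a C3-N5 bond order of 1.33 at the transition state and a C3-N8 bond order of 1.34. In the alkene fragment it gives a C1-C9 bond order of 1.57.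

What of the energies? The convention is this: barriers are counted from the minimum at the reactant end of the path; unless something else is named they are given in electronic energy, in the gas phase, at ωB97M-V/def2-TZVP//B3LYP-D3(BJ)/def2-SVP. The calculation gives a barrier of 99.5 kcal/mol in electronic energy above the minimum at the reactant end of the path at ωB97M-V/def2-TZVP//B3LYP-D3(BJ)/def2-SVP in the gas phase. For the step as a whole it gives a reaction energy of 61.7 kcal/mol in electronic energy between the minima at the two ends of the path at ωB97M-V/def2-TZVP//B3LYP-D3(BJ)/def2-SVP in the gas phase.

Now the verdicts, item by item. On the position of the transition state: the blind forecast that the transition state would be late holds: this is a late transition state. On the backbone bond: the blind forecast of 2.15 Å for C3-C1 at the transition state came out 0.14 Å too short, which counts as a hit. On the carbon-hydrogen bond at C9: the forecast of 1.40 Å for C9-H9 came out 0.36 Å too short. On the barrier: the blind forecast of 62.0 kcal/mol for the barrier in electronic energy above the minimum at the reactant end of the path at ωB97M-V/def2-TZVP//B3LYP-D3(BJ)/def2-SVP in the gas phase came out 37.5 kcal/mol too low.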